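`COC(OC)c1cccc([C:1]2=[CH:3][C:4](=[O:7])[C:6](=[O:8])[O:10]2)c1`

The reactant is a five-membered ring made of O10, C1, C3, C4 and C6. C1 carries the aryl group, whose meta position bears a dimethyl acetal, and C1 is double-bonded to C3, which holds the only ring hydrogen. C4 carries the ketone oxygen O7. Its neighbour C6 carries the carbonyl oxygen O8 and closes the ring through O10, so two carbonyl groups stand side by side. The reaction as drawn is `COC(OC)c1cccc([C:1]2=[CH:3][C:4](=[O:7])[C:6](=[O:8])[O:10]2)c1>>COC(OC)c1cccc([C:1]([CH:3]=[C:4]=[O:7])=[O:10])c1.[C-:6]#[O+:8]`. As drawn, from left to right, this step is a loss of carbon monoxide from a furan-2,3-dione to an alpha-oxoketene. C6 has only two ring bonds to give up, and both go: O10-C6 breaks and C6-C4 breaks, which releases C6 and O8 as carbon monoxide. In the open chain, O10-C1 rises to a double bond, C3-C1 drops to a single bond, and C4-C3 rises to a double bond, giving the ketene unit on C3, C4 and O7.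

The adjacent carbonyls at C4 and C6 should destabilize the reactant somewhat. The forecaster reasoned that two bonds had to break at the saddle point while the triple bond of carbon monoxide would be only partly formed. The conjugation of the product should not yet be developed there. The forecaster concluded that these costs would decide the height of the barrier. For the overall balance, the forecaster reasoned that the new triple bond and the relief of the adjacent carbonyls would count as a gain. It reasoned that the two lost bonds and the cumulated double bonds of the ketene would offset that gain. The step should end above the reactant in electronic energy.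

What follows is electronic energy at ωB97M-V/def2-TZVP on geometries from B3LYP-D3(BJ)/def2-SVP in the gas phase wherever nothing else is named, with each barrier counted from the reactant at its lowest located minimum. For the height of the saddle point, the calculation finds a barrier in electronic energy above the reactant at its lowest located minimum at ωB97M-V/def2-TZVP//B3LYP-D3(BJ)/def2-SVP in the gas phase that comes to 28.4 kcal/mol. The blind forecast of 31.0 kcal/mol for the barrier in electronic energy above the reactant at its lowest located minimum at ωB97M-V/def2-TZVP//B3LYP-D3(BJ)/def2-SVP in the gas phase lies 2.6 kcal/mol over the calculated value. The same structures allow a comparison of methods: the barrier in electronic energy above the reactant at its lowest located minimum in the gas phase, always with the saddle point and the minima on both sides as optimised at B3LYP-D3(BJ)/def2-SVP, comes to 28.6 kcal/mol at B3LYP-D3(BJ)/def2-SVP, 34.9 kcal/mol at PBE0-D3(BJ)/def2-SVP, 30.4 kcal/mol at ωB97X-D/def2-TZVP and 28.4 kcal/mol at ωB97M-V/def2-TZVP. In electronic energy in the gas phase, the change from B3LYP-D3(BJ)/def2-SVP to PBE0-D3(BJ)/def2-SVP//B3LYP-D3(BJ)/def2-SVP raises the barrier, counted from the reactant at its lowest located minimum, by 6.3 kcal/mol. Likewise, in electronic energy in the gas phase, the change from B3LYP-D3(BJ)/def2-SVP to ωB97X-D/def2-TZVP//B3LYP-D3(BJ)/def2-SVP raises the barrier, counted from the reactant at its lowest located minimum, by 1.8 kcal/mol.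

The path ends with a reaction energy in electronic energy between the minima at the two ends of the path at ωB97M-V/def2-TZVP//B3LYP-D3(BJ)/def2-SVP in the gas phase that comes to 12.6 kcal/mol. The same path also shows a reaction energy in electronic energy between the minima at the two ends of the path at B3LYP-D3(BJ)/def2-SVP in the gas phase that comes to 19.3 kcal/mol. The step carries a reaction energy in electronic energy between the separate, relaxed molecules of the two sides at ωB97M-V/def2-TZVP//B3LYP-D3(BJ)/def2-SVP in the gas phase that comes to 14.5 kcal/mol. The blind forecast of 6.0 kcal/mol for the reaction energy in electronic energy between the separate, relaxed molecules of the two sides at ωB97M-V/def2-TZVP//B3LYP-D3(BJ)/def2-SVP in the gas phase lies 8.5 kcal/mol under the calculated value.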